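Take the ring of six reacting atoms at the saddle point of this step, `OC[CH:8]=[O:9].C[CH:7](C)[CH2:3][OH:4]>>C[CH:7](C)[CH:8](CO)[OH:9].[O:4]=[CH2:3]`: H4, O4, C3, C7, C8 and O9. Walk round it with me. What do the drawn structures tell you? On the left you have `C[CH:7](C)[CH2:3][OH:4]`, whose oxygen O4 carries H4 and whose C3 is bonded to C7, and `[O:9]=[CH:8]CO`, whose C8 is double-bonded to O9. On the right you have `C[CH:7](C)[CH:8]([OH:9])CO`, where C7 is bonded to C8 and O9 carries the former H4, and `[CH2:3]=[O:4]`, where C3 is double-bonded to O4. C7 keeps its two methyl groups on both sides.

Which bonds change, then? Two bonds form, C7-C8 and H4-O9. Two break, C7-C3 and O4-H4. C3-O4 rises to a double bond, and C8-O9 drops to a single bond.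

Where was this saddle point found? The saddle point and the minima on both sides were optimised at B3LYP-D3(BJ)/def2-SVP in the gas phase. Every other level you meet here, B3LYP/def2-SVP, M06-2X/def2-TZVP and ωB97M-V/def2-TZVP, is a single point on those structures. Two questions stand open. How high is the barrier of this step at each level? And how far apart do the levels put it?

You need one convention in place: unless something else is named, an energy here is an electronic energy at B3LYP-D3(BJ)/def2-SVP in the gas phase, and a barrier is counted from the separated molecules. Take the shifts ahead of the barriers, and begin with the dispersion term. At B3LYP-D3(BJ)/def2-SVP, in electronic energy, the D3(BJ) dispersion term lowers the barrier, counted from the separated molecules, by 8.5 kcal/mol. And the next level? In electronic energy in the gas phase, the change from B3LYP-D3(BJ)/def2-SVP to M06-2X/def2-TZVP//B3LYP-D3(BJ)/def2-SVP raises the barrier, counted from the separated molecules, by 10.3 kcal/mol. And the last one? In electronic energy in the gas phase, the change from B3LYP-D3(BJ)/def2-SVP to ωB97M-V/def2-TZVP//B3LYP-D3(BJ)/def2-SVP raises the barrier, counted from the separated molecules, by 12.2 kcal/mol.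

What do the barriers themselves come to? Keeping the structures of the saddle point and of the minima on both sides as B3LYP-D3(BJ)/def2-SVP gave them, the barrier in electronic energy above the separated molecules in the gas phase is 64.5 kcal/mol at B3LYP-D3(BJ)/def2-SVP, 73.0 kcal/mol at B3LYP/def2-SVP, 74.8 kcal/mol at M06-2X/def2-TZVP and 76.6 kcal/mol at ωB97M-V/def2-TZVP.

Now the reaction energies, one level at a time. The calculation gives a reaction energy in electronic energy between the separate, relaxed molecules of the two sides at B3LYP-D3(BJ)/def2-SVP in the gas phase that comes to 4.9 kcal/mol. Next comes a reaction energy in electronic energy between the separate, relaxed molecules of the two sides at B3LYP/def2-SVP//B3LYP-D3(BJ)/def2-SVP in the gas phase that comes to 6.6 kcal/mol. After that stands a reaction energy in electronic energy between the separate, relaxed molecules of the two sides at M06-2X/def2-TZVP//B3LYP-D3(BJ)/def2-SVP in the gas phase that comes to 5.0 kcal/mol. Then comes a reaction energy in electronic energy between the separate, relaxed molecules of the two sides at ωB97M-V/def2-TZVP//B3LYP-D3(BJ)/def2-SVP in the gas phase that comes to 4.9 kcal/mol.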